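Let us begin at the reactant end of the path, where you have two separate molecules on the board and every bond is still as drawn. Here is the whole reaction, labels included: `Clc1ccccc1[N:4]=[N+:3]=[N-:7].C[C:2](C=O)=[CH2:1]>>C[C@@:2]1(C=O)[N:4](c2ccccc2Cl)[N:3]=[N:7][CH2:1]1`. The step drawn here, read from left to right, is a 1,3-dipolar cycloaddition of an azide to an alkene.

Take the azide, `Clc1ccccc1[N:4]=[N+:3]=[N-:7]`. You will see that N4 is the nitrogen bonded to the benzene ring, and that ring carries a chlorine on the neighbouring ring carbon. N3 is the central nitrogen with the formal positive charge, and N7 is the terminal nitrogen with the formal negative charge. Now take the alkene, `C[C:2](C=O)=[CH2:1]`. C2 carries a methyl group and the aldehyde group, and C1 is a methylene end.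

Now put the two side by side and find the new connections. N4 bonds to C2 and N7 bonds to C1, so two bonds form. C2-C1 drops to a single bond, and N4-N3 drops to a single bond as well. On the right you find the product, `C[C@:2]1(C=O)[CH2:1][N:7]=[N:3][N:4]1c1ccccc1Cl`. It holds a five-membered ring of three nitrogens and two carbons. The benzene ring stands on N4, and the methyl and aldehyde groups both stand on C2.

The drawing gives you the atoms and the bonds; the energies and the bond orders along the way come from the calculation. For the energies, unless something else is named, barriers are counted from the complex of the two partners and given in electronic energy, in the gas phase, at B3LYP-D3(BJ)/def2-SVP. For the bonds, bond orders are Wiberg bond orders in the IAO basis and charges are IAO charges.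

Keep your eye on N4-C2 and N7-C1 as we walk from the reactant end: the point at 27% of the stretch of the path in which the bonds change has an electronic energy at B3LYP-D3(BJ)/def2-SVP in the gas phase of 15.0 kcal/mol above the complex of the two partners, with 2.38 Å for N4-C2 (bond order 0.12), 2.21 Å for N7-C1 (0.23).

Where does the transition state lie? The transition state is reached at 45% of the stretch of the path in which the bonds change. How high is it? The climb comes out as a 17.8 kcal/mol barrier above the complex of the two partners, in electronic energy at B3LYP-D3(BJ)/def2-SVP in the gas phase. Beside it stands a 22.0 kcal/mol barrier above the complex of the two partners, in electronic energy at ωB97M-V/def2-TZVP//B3LYP-D3(BJ)/def2-SVP in the gas phase.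

How far have the two forming bonds come there? The two forming bonds have made 38% of their change in bond order at the transition state, on average: by that measure (under 40% early, over 60% late) it is early; where it lies on the way, in per cent of the stretch, is another measure. Along the path the bonds change in one stage.

Now look again at N4-C2 and N7-C1: the point at 77% of the stretch of the path in which the bonds change has an electronic energy at B3LYP-D3(BJ)/def2-SVP in the gas phase of 6.7 kcal/mol above the complex of the two partners, with 1.93 Å for N4-C2 (bond order 0.58), 1.58 Å for N7-C1 (0.89).

From the point at 77% of that stretch the energy has 19.7 kcal/mol yet to fall to the minimum at the product end of the path. The calculation gives a reaction energy of -13.0 kcal/mol between the minima at the two ends of the path, in electronic energy at B3LYP-D3(BJ)/def2-SVP in the gas phase.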